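`CC(=O)OC[C:6]1=[CH:2][CH2:8][C:3]1=O`

Four carbons make up the ring of the reactant, and one of them is a carbonyl carbon. That carbonyl carbon is C3, bonded within the ring to C6 and to C8. C6 bears the side chain, a methylene linked through oxygen to an acetyl group, which makes an ester; the same carbon is joined to C2 by the ring's double bond. C2 carries one hydrogen, and C8 is a methylene with two hydrogens. The reaction as drawn is `CC(=O)OC[C:6]1=[CH:2][CH2:8][C:3]1=O>>CC(=O)OC[C:6]([CH:2]=[CH2:8])=[C:3]=O`. As drawn, from left to right, this step is an electrocyclic ring opening of a cyclobutenone to a vinylketene.

Reading the two sides against each other, C3-C8 breaks. C3-C6 rises to a double bond, C2-C8 rises to a double bond, and C6-C2 drops to a single bond. On the right-hand side C3 stands between C6 and its oxygen as the central carbon of the ketene, while C2 and C8 now make up the vinyl group on C6, next to the side chain.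

What should happen, judging from these structures alone? Four electrons should take part, and the forecaster concluded that one concerted motion would carry the whole change through one transition state. The forecaster assumed that no intermediate and no hidden second phase would appear. The forecaster reasoned that the side chain would neither donate nor withdraw strongly because a methylene should insulate it from the reacting carbons. The forecaster argued that hydrogens alone on C8 would offer no donor to push electrons into the breaking bond. The forecaster judged that the barrier would be that of an unassisted opening. The forecaster assumed that reactant and product would lie close in energy. Considerable stretching and the rotation of C8 should come before the new conjugation paid back. The transition state should therefore sit near the middle of the path.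

Two conventions apply from here on. Unless something else is named, an energy here is an electronic energy at B3LYP-D3(BJ)/def2-SVP in the gas phase, and a barrier is counted from the minimum at the reactant end of the path. By bond order is meant the Wiberg bond order in the IAO basis, by charge the IAO charge.

The atoms to look at are C3 and C8, the pair whose bond breaks. At 2% of the stretch of the path in which the bonds change the electronic energy at B3LYP-D3(BJ)/def2-SVP in the gas phase is 6.7 kcal/mol above the minimum at the reactant end of the path, with C3-C8 at 1.66 Å (bond order 0.88). Where does the summit of the path lie? The transition state comes at 55% of the stretch of the path in which the bonds change. How far along does the change in C3-C8 run? C3-C8 is half changed at 51% of that stretch. The blind forecast that the transition state would be central holds: judged by how far the bond changes have come, the transition state is central.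

How high is the summit? The climb to the saddle point comes out as a barrier in electronic energy above the minimum at the reactant end of the path at B3LYP-D3(BJ)/def2-SVP in the gas phase that comes to 26.1 kcal/mol, and beside it stands a barrier in electronic energy above the minimum at the reactant end of the path at ωB97M-V/def2-TZVP//B3LYP-D3(BJ)/def2-SVP in the gas phase that comes to 28.8 kcal/mol. Concerning the height, the blind forecast of 30.0 kcal/mol for the barrier in electronic energy above the minimum at the reactant end of the path at B3LYP-D3(BJ)/def2-SVP in the gas phase came out 3.9 kcal/mol too high. As for the shape of the path, the blind forecast that the path would run in one stage holds: the path runs in one stage.

Beyond the saddle point the eye stays on the same two carbons. At 76% of the stretch of the path in which the bonds change the electronic energy at B3LYP-D3(BJ)/def2-SVP in the gas phase is 20.8 kcal/mol above the minimum at the reactant end of the path, with C3-C8 at 2.28 Å (bond order 0.22). The point at 76% of that stretch is not the path's end: its energy stands 24.1 kcal/mol above the minimum at the product end of the path. The step has a -3.3 kcal/mol reaction energy in electronic energy between the minima at the two ends of the path at B3LYP-D3(BJ)/def2-SVP in the gas phase.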